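What happens to the barrier of this azide and alkyne reaction when the group on the alkyne's methylene is changed from methoxycarbonyloxy to trifluoromethyl?

Let us begin with the drawing of the methoxycarbonyloxy member, `CC[N:2]=[N+:1]=[N-:5].COC(=O)OC[C:3]#[CH:6]>>CC[n:2]1[n:1][n:5][cH:6][c:3]1COC(=O)OC`. In the azide `CC[N:2]=[N+:1]=[N-:5]`, the ethyl group sits on N2, and N5 is the terminal nitrogen. In the alkyne `[CH:6]#[C:3]COC(=O)OC`, C6 carries a hydrogen and C3 carries a methylene. That methylene bears the methoxycarbonyloxy group through its oxygen. The other member's alkyne, `[CH:6]#[C:3]CC(F)(F)F`, has a trifluoromethyl group on the same methylene. Two new bonds must form, N2-C3 and N5-C6. The varied group therefore sits further off, neither on a reacting atom nor next to one.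

From these structures the forecaster reasoned that both groups would act on C3 and C6 only through the saturated methylene. The forecaster thought the trifluoromethyl group the stronger inductive acceptor, and it expected that group to pull the alkyne's accepting orbital slightly further down. It guessed that the carbonyl of the other group might reach toward the azide for a weak contact. The forecaster expected the trifluoromethyl member to have the slightly lower barrier, and it judged the two barriers to be effectively the same.

What follows is electronic energy at ωB97M-V/def2-TZVP on geometries from B3LYP-D3(BJ)/def2-SVP in the gas phase, with each barrier counted from the separated molecules, wherever nothing else is named. On the ordering of the two members, the blind forecast that the two barriers would come out about the same does not hold: the barrier in electronic energy above the separated molecules at ωB97M-V/def2-TZVP//B3LYP-D3(BJ)/def2-SVP in the gas phase for the methoxycarbonyloxy member, 16.9 kcal/mol, is lower than that for the trifluoromethyl member, 18.9 kcal/mol. The blind forecast of 0.8 kcal/mol for the gap between the two barriers in electronic energy above the separated molecules at ωB97M-V/def2-TZVP//B3LYP-D3(BJ)/def2-SVP in the gas phase came out 1.2 kcal/mol too small. The barrier in electronic energy above the separated molecules at ωB97M-V/def2-TZVP//B3LYP-D3(BJ)/def2-SVP in the gas phase of the methoxycarbonyloxy member lies 2.0 kcal/mol below that of the trifluoromethyl member.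

Now the two transition states. The charges are IAO charges and the bond orders are of Wiberg's kind, in the IAO basis, at B3LYP-D3(BJ)/def2-SVP. C3 is the atom that carries the methylene with the varied group. The bond to take up at this point is N2-C3, with N5-C6 as its partner. N5-C6 and N2-C3 are about equally far along at the transition state of the trifluoromethyl member, and N5-C6 and N2-C3 are about equally far along at the transition state of the methoxycarbonyloxy member. As for the place of the saddle point along the path, the transition state is early in both members. The two members are about the same in the mean share of their change in bond order that the two forming bonds have made, the charge on N2, the charge on N5, the charge on C3, the charge on C6 and the synchronicity, all at the transition state.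

At the end of the step, with the ring closed, the reaction energy in electronic energy between the separate, relaxed molecules of the two sides at ωB97M-V/def2-TZVP//B3LYP-D3(BJ)/def2-SVP in the gas phase for the trifluoromethyl member, -76.1 kcal/mol, is higher than that for the methoxycarbonyloxy member, -78.2 kcal/mol. For a second view of the same two transition states, the barrier in electronic energy above the separated molecules at B3LYP-D3(BJ)/def2-SVP in the gas phase for the trifluoromethyl member, 13.3 kcal/mol, is higher than that for the methoxycarbonyloxy member, 10.8 kcal/mol.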